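I start from the drawing: `CC[CH:8]=[N+:1]=[N-:5].CC[C:3]#[C:2]C>>CC[C@@H:8]1[N:1]=[N:5][C:2](C)=[C:3]1CC`. The forecaster thought at once of C8 as the more reactive end of the dipole.

As drawn, from left to right, this step is a 1,3-dipolar cycloaddition of a diazo compound to an alkyne.

Partner A is `CC[CH:8]=[N+:1]=[N-:5]`, which bears N1, N5 and C8, and partner B is `C[C:2]#[C:3]CC`, which bears C2 and C3.

I read the structures and commit to what they show. N1 stands between C8 and N5. N1 carries a formal positive charge and N5 a formal negative one. C8 bears an ethyl group. C3 bears an ethyl group and C2 bears a methyl group. C8-C3 and N5-C2 are the two new bonds, and a five-membered ring closes. C8-N1 drops to a single bond. The triple bond between C3 and C2 becomes a double bond in the ring.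

Now I follow the forecast, one step at a time. The forecaster reasoned that the dipole donating into the alkyne would govern this pairing. It reasoned that alkyl groups on the alkyne would raise its accepting orbital and slow the step. The forecaster expected a barrier clearly above that of the unsubstituted parent system. It guessed a single figure for that barrier.

The next question was the shape of the saddle point. The forecaster reasoned that two pi bonds would be traded for two sigma bonds and a ring. It inferred a strongly exothermic step. The forecaster concluded that the transition state should look more like the reactants than the product. It judged the transition state early. Both forming bonds were expected to be still long. The forecaster expected N5-C2 to lag behind C8-C3, with a separate guess for each length.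

I turn to the calculation. What follows is electronic energy with zero-point energy at B3LYP-D3(BJ)/def2-TZVP on geometries from B3LYP-D3(BJ)/def2-SVP in the gas phase, with each barrier counted from the separated molecules, wherever nothing else is named.

How high is the climb? In the calculation, keeping the structures of the saddle point and of the minima on both sides as B3LYP-D3(BJ)/def2-SVP gave them, the barrier in electronic energy with zero-point energy above the separated molecules in the gas phase is 14.9 kcal/mol at B3LYP-D3(BJ)/def2-SVP, 20.6 kcal/mol at B3LYP/6-31G(d), 20.1 kcal/mol at M06-2X/def2-TZVP, 18.2 kcal/mol at ωB97M-V/def2-TZVP and 17.2 kcal/mol at B3LYP-D3(BJ)/def2-TZVP.

The blind forecast of 20.5 kcal/mol for the barrier in electronic energy with zero-point energy above the separated molecules at B3LYP-D3(BJ)/def2-TZVP//B3LYP-D3(BJ)/def2-SVP in the gas phase lies 3.3 kcal/mol over the calculated value.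

What does each partner pay at the saddle point? The electronic distortion energy of partner B at B3LYP-D3(BJ)/def2-SVP in the gas phase, 10.8 kcal/mol, is smaller than that of partner A, 16.4 kcal/mol. Against that cost stands an electronic interaction energy of -13.4 kcal/mol between the two distorted partners at the transition state at B3LYP-D3(BJ)/def2-SVP in the gas phase.

One check on the medium comes next. At B3LYP-D3(BJ)/def2-SVP, in electronic energy, the SMD (solvation model based on density) continuum model of acetonitrile in place of the gas phase raises the barrier, counted from the separated molecules, by 1.4 kcal/mol.

Now I go to the geometry, one forming bond at a time. The optimised saddle point has C8-C3 at 2.27 Å at the transition state.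

The forecast of 2.25 Å for C8-C3 is 0.02 Å shorter than the calculated value and counts as a hit.

The second forming bond comes in with N5-C2 at 2.34 Å.

The forecast of 2.50 Å for N5-C2 is 0.16 Å longer than the calculated value.

The finished ring has C8-C3 at 1.50 Å at the product end of the path and N5-C2 at 1.44 Å.

Which kind of transition state is this? For that I need bond orders. By bond order is meant the Wiberg bond order in the IAO basis, by charge the IAO charge, at B3LYP-D3(BJ)/def2-SVP.

The saddle point carries a bond order of 0.29 for C8-C3 at the transition state and a bond order of 0.24 for N5-C2. Beside these stand a bond order of 1.30 for C8-N1, a bond order of 2.50 for C3-C2 and a bond order of 2.28 for N1-N5.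

Now I measure the progress of each new bond. C8-C3 has made 29% of its change in bond order, and N5-C2 has made 22% of its change in bond order. The two forming bonds have made 26% of their change in bond order on average.

The blind forecast that the transition state would be early holds: the transition state is early.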